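The groups at the reacting atoms can be read straight off the structures of `[CH:9]#[N+:8][O-:1].CC(C)N(C)[C:6]#[N:5]>>CC(C)N(C)[c:6]1[o:1][n:8][cH:9][n:5]1`. On the left, C9 of the nitrile oxide bears one hydrogen and is otherwise joined only to N8, while C6 of the nitrile bears an amino nitrogen, and that nitrogen carries a methyl group and an isopropyl group. As drawn, from left to right, this step is a 1,3-dipolar cycloaddition of a nitrile oxide to a nitrile.

The nitrile oxide is a chain of three atoms, C9, N8 and O1. C9 is joined to N8 by a triple bond and N8 to O1 by a single bond; as drawn, N8 carries a formal positive charge and O1 a formal negative charge. In the nitrile, C6 and N5 are joined by a triple bond, and N5 stands at the end of the molecule with no substituent. The amino nitrogen on C6 and its two alkyl groups are outside the bonds that change.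

Two bonds form in this step. C9-N5 is a new bond, joining the hydrogen-bearing carbon of the nitrile oxide to the nitrile nitrogen. O1-C6 is a new bond, joining the oxygen to the nitrile carbon. C9-N8 drops to a double bond, and N5-C6 drops to a double bond. N8-O1 remains a bond in the product. What is new in the product is a five-membered ring of O1, N8, C9, N5 and C6, neutral as drawn, in which C9 still bears its hydrogen and C6 its amino group.

Both barriers are electronic energies in the gas phase, counted from the separated molecules, on geometries from B3LYP-D3(BJ)/def2-SVP. 10.4 kcal/mol at B3LYP-D3(BJ)/def2-SVP, 14.8 kcal/mol at ωB97M-V/def2-TZVP: this step's barrier moves by +4.4 kcal/mol between the two. Of its class 63 steps are computed alike: for them that move has a median of +3.8 kcal/mol, and eight of ten lie between +3.1 kcal/mol and +4.5 kcal/mol: this step lies inside that span. A next step of this class computed alike: its barrier at B3LYP-D3(BJ)/def2-SVP plus the class's median, give or take 0.7 kcal/mol, is what to expect at ωB97M-V/def2-TZVP: it held in eight of ten or more of these steps. For this step too the sum came within the allowance: 14.2 kcal/mol, 0.6 kcal/mol from its barrier at ωB97M-V/def2-TZVP; with nothing added the two barriers lie 4.4 kcal/mol apart; this step is itself among the 63 steps counted.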